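What sits on the reacting atoms? In `[CH2:3]=[C:2](C)C(=O)N(C)C` the double bond joins C2 and C3: C2 carries a methyl group and the dimethylamide carbonyl, and C3 is a bare methylene end. In `[O:4]=[C:8]([O:6][OH:10])C(F)(F)F` a peroxide chain runs from C8 through O6 to O10. C8 also bears the trifluoromethyl group and the carbonyl oxygen O4, and O10 carries H10. Drawn as one equation, the step is `CN(C)C(=O)[C:2](C)=[CH2:3].FC(F)(F)[C:8](=[O:4])[O:6][OH:10]>>CN(C)C(=O)[C@:2]1(C)[CH2:3][O:10]1.FC(F)(F)[C:8]([OH:4])=[O:6]`.

As drawn, from left to right, this step is an epoxidation of an alkene by a peracid (the Prilezhaev reaction).

What has to change? C3-O10 and C2-O10 form, O10-O6 and O10-H10 break, and H10-O4 forms. C3-C2 drops to a single bond, O6-C8 rises to a double bond and C8-O4 drops to a single bond. The product `CN(C)C(=O)[C@]1(C)CO1` holds a three-membered ring.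

How hard should this be? The forecaster reasoned that the amide carbonyl should draw density out of the double bond and hamper the oxygen transfer. The forecaster reasoned that the methyl group on C2 should give part of that back. The forecaster thought that the trifluoromethyl group should strengthen the oxidant and lower the barrier. The forecaster judged the barrier by weighing the deactivated alkene against the activated peracid.

And how much energy should the step release? The forecaster pictured a trade of a carbon-carbon pi bond and a weak oxygen-oxygen bond for two strong carbon-oxygen bonds and a carboxylic acid carbonyl. It reasoned that the lost conjugation between alkene and amide carbonyl should cost some energy. It concluded that the step should be strongly downhill.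

An energy means nothing until its convention is fixed. Unless something else is named, barriers are counted from the separated molecules and given in electronic energy, in the gas phase, at ωB97M-V/def2-TZVP//B3LYP-D3(BJ)/def2-SVP. The calculation finds a barrier of 16.7 kcal/mol at ωB97M-V/def2-TZVP//B3LYP-D3(BJ)/def2-SVP in the gas phase, in electronic energy, above the separated molecules. For the climb, the blind forecast of 16.0 kcal/mol for the barrier in electronic energy above the separated molecules at ωB97M-V/def2-TZVP//B3LYP-D3(BJ)/def2-SVP in the gas phase proved 0.7 kcal/mol too low, which counts as a hit.

Is that the one figure to quote? Another starting point brings a barrier of 20.9 kcal/mol at ωB97M-V/def2-TZVP//B3LYP-D3(BJ)/def2-SVP in the gas phase, in electronic energy, above the complex of the two partners. How far apart do the two zeros lie? Counted from the complex of the two partners the barrier in electronic energy at B3LYP-D3(BJ)/def2-SVP in the gas phase is 7.8 kcal/mol higher than counted from the separated molecules. One caution: in a basis of this size each partner borrows the other's basis functions once the two are close, which lowers the complex and the transition state by a few kcal/mol against the separated molecules (basis-set superposition).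

What happens when the geometries stay and the method changes? The barrier in electronic energy above the separated molecules in the gas phase, always with the saddle point and the minima on both sides as optimised at B3LYP-D3(BJ)/def2-SVP, comes to 5.1 kcal/mol at B3LYP-D3(BJ)/def2-SVP, 13.0 kcal/mol at ωB97X-D/6-311+G(d,p), 14.8 kcal/mol at ωB97X-D/def2-SVP and 16.7 kcal/mol at ωB97M-V/def2-TZVP. Set against the geometry's own level, one method gives a clear shift: from B3LYP-D3(BJ)/def2-SVP to ωB97X-D/def2-SVP//B3LYP-D3(BJ)/def2-SVP the barrier, counted from the separated molecules, rises by 9.7 kcal/mol; both barriers are in electronic energy in the gas phase. The other basis set brings its own: from B3LYP-D3(BJ)/def2-SVP to ωB97X-D/6-311+G(d,p)//B3LYP-D3(BJ)/def2-SVP the barrier, counted from the separated molecules, rises by 7.9 kcal/mol; both barriers are in electronic energy in the gas phase.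

Does a continuum around the molecules alter the count? Take one solvent first: at B3LYP-D3(BJ)/def2-SVP, in electronic energy, a conductor-like polarizable continuum model of acetonitrile in place of the gas phase moves the barrier, counted from the separated molecules, by 0.3 kcal/mol: the two values count as about the same, and at B3LYP-D3(BJ)/def2-SVP, in electronic energy, the SMD (solvation model based on density) continuum model of acetonitrile in place of the gas phase moves the barrier, counted from the separated molecules, by 0.7 kcal/mol: the two values count as about the same. Then the other solvent: at B3LYP-D3(BJ)/def2-SVP, in electronic energy, a conductor-like polarizable continuum model of toluene in place of the gas phase moves the barrier, counted from the separated molecules, by 0.2 kcal/mol: the two values count as about the same, and at B3LYP-D3(BJ)/def2-SVP, in electronic energy, the SMD (solvation model based on density) continuum model of toluene in place of the gas phase moves the barrier, counted from the separated molecules, by 0.1 kcal/mol: the two values count as about the same.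

Where does the step lead? The path shows a -60.7 kcal/mol reaction energy at ωB97M-V/def2-TZVP//B3LYP-D3(BJ)/def2-SVP in the gas phase, in electronic energy, between the minima at the two ends of the path. The geometry's own level shows a -60.3 kcal/mol reaction energy at B3LYP-D3(BJ)/def2-SVP in the gas phase, in electronic energy, between the minima at the two ends of the path. The calculation has a -53.8 kcal/mol reaction energy at ωB97M-V/def2-TZVP//B3LYP-D3(BJ)/def2-SVP in the gas phase, in electronic energy, between the separate, relaxed molecules of the two sides. The blind forecast of -55.0 kcal/mol for the reaction energy in electronic energy between the separate, relaxed molecules of the two sides at ωB97M-V/def2-TZVP//B3LYP-D3(BJ)/def2-SVP in the gas phase proved 1.2 kcal/mol too low, which counts as a hit.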